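`Cl[C:6]1=[CH:5][CH:3]=[CH:9]C1.c1coc(C[CH:4]=[O:2])n1`

The question is how high the barrier is when a cyclopentadiene with one of four groups on C6 adds across the carbonyl group of an aldehyde, and which other quantity changes with it from member to member.

Start with the groups on the reacting atoms. The chloro member is drawn as `Cl[C:6]1=[CH:5][CH:3]=[CH:9]C1.c1coc(C[CH:4]=[O:2])n1>>Cl[C@@:6]12C[C@@H:9]([CH:3]=[CH:5]1)[O:2][C@@H:4]2Cc1ncco1`. The aldehyde `[O:2]=[CH:4]Cc1ncco1` is the partner in all four members. Its carbonyl carbon C4 carries a hydrogen and a methylene group, and that methylene group leads to a five-membered ring holding one oxygen and one nitrogen. The oxygen O2 is bound to C4 alone. The diene is a five-membered carbon ring with double bonds C6-C5 and C3-C9, closed by a methylene group that joins C9 to C6, so C6 and C9 are the two ends of the diene. C9 carries a hydrogen, and C6 carries the group that varies. The four dienes are `ClC1=CC=CC1` for the chloro member, `CCC1=CC=CC1` for the ethyl member, `COC1=CC=CC1` for the methoxy member and `COC(=O)C1=CC=CC1` for the methoxycarbonyl member.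

All four members share the same bond changes. Two bonds form, C6-C4 and C9-O2, and the atoms C6, C5, C3, C9, O2 and C4 make up a ring of six atoms at the transition state. In the drawn product, C6-C5 drops to a single bond, C3-C9 drops to a single bond, C4-O2 drops to a single bond and C5-C3 rises to a double bond. The product of the chloro member is `Cl[C@:6]12[CH:5]=[CH:3][C@H:9](C1)[O:2][C@@H:4]2Cc1ncco1`, a bridged ether in which the old methylene group spans C6 and C9.

What differs sits directly on C6, an atom of the new carbon-carbon bond. Nothing differs on C9, C4 or O2. The atom bound to C6 sorts the members: chlorine in the chloro member, oxygen in the methoxy member, and carbon in the ethyl and methoxycarbonyl members. That carbon is a methylene carbon in the ethyl member and a carbonyl carbon in the methoxycarbonyl member, which alone has a second carbonyl group.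

From the structures, the forecaster reasoned that a carbonyl group would be an electron-deficient partner and that the diene would have to donate electron density into C4. It reasoned that the ideal group on C6 would raise the electron richness of the diene and would stay small. The forecaster expected that the ethyl group would do just this and give the lowest barrier. The forecaster thought that chlorine would be roughly neutral overall and that the chloro member would come next. It reasoned that the methoxy group would polarise the diene the wrong way for a bond at C6, and that its barrier would stand above that of the chloro member. The forecaster expected that the methoxycarbonyl group would weaken the donor ability of the diene, and that its size beside the new carbon-carbon bond would give it the highest barrier of the four.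

One convention comes before the energies: the setting, unless another is named: electronic energy, ωB97M-V/def2-TZVP//B3LYP-D3(BJ)/def2-SVP, the gas phase, with a barrier measured from the separated molecules. The members are compared by their exo transition states, and the endo ones are left out.

Now the barriers themselves. The blind forecast that the barriers would rise in the order the ethyl member, the chloro member, the methoxy member and the methoxycarbonyl member does not hold: in rising order of the barrier in electronic energy above the separated molecules at ωB97M-V/def2-TZVP//B3LYP-D3(BJ)/def2-SVP in the gas phase: the methoxycarbonyl member, 19.0 kcal/mol; the ethyl member, 20.3 kcal/mol, and the chloro member, 20.6 kcal/mol, and the methoxy member, 21.3 kcal/mol, about the same. Side by side, the values give a range of 2.3 kcal/mol between the lowest and the highest value of the barrier in electronic energy above the separated molecules at ωB97M-V/def2-TZVP//B3LYP-D3(BJ)/def2-SVP in the gas phase in the series.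

Which other quantity changes from member to member? Begin with the energy of the whole reaction. In rising order of the reaction energy in electronic energy between the separate, relaxed molecules of the two sides at ωB97M-V/def2-TZVP//B3LYP-D3(BJ)/def2-SVP in the gas phase: the chloro member, -13.7 kcal/mol, and the ethyl member, -13.5 kcal/mol, about the same; the methoxycarbonyl member, -11.7 kcal/mol; the methoxy member, -9.6 kcal/mol.

Then the geometry of the saddle point, and the two forming bonds in it. The saddle points carry C6-C4 at 2.01 Å and C9-O2 at 2.03 Å at the transition state of the chloro member and C6-C4 at 2.00 Å and C9-O2 at 2.05 Å at the transition state of the ethyl member. The remaining pair shows C6-C4 at 1.99 Å and C9-O2 at 2.00 Å at the transition state of the methoxy member and C6-C4 at 2.04 Å and C9-O2 at 1.95 Å at the transition state of the methoxycarbonyl member.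

Distances are one measure of the forming bonds, and bond orders are another. By bond order is meant the Wiberg bond order in the IAO basis, at B3LYP-D3(BJ)/def2-SVP. The calculation finds that the two forming bonds have made 47% of their change in bond order on average at the transition state of the chloro member, and that the two forming bonds have made 46% of their change in bond order on average at the transition state of the ethyl member. For the remaining pair, the two forming bonds have made 48% of their change in bond order on average at the transition state of the methoxy member, and the two forming bonds have made 48% of their change in bond order on average at the transition state of the methoxycarbonyl member.

How evenly do the two bonds form? The optimised structures give a synchronicity of 0.86 at the transition state of the chloro member and a synchronicity of 0.83 at the transition state of the ethyl member. The remaining pair has a synchronicity of 0.89 at the transition state of the methoxy member and a synchronicity of 0.93 at the transition state of the methoxycarbonyl member.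

As for the place of the saddle point on the path, the transition state is central in all four members.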